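Take the step as drawn, `CC(=O)/[CH:1]=[N+:5](/C)[O-:8].O=[N+]([O-])[CH:2]=[CH2:6]>>CC(=O)[C@H:1]1[N:5](C)[O:8][C@H:2]([N+](=O)[O-])[CH2:6]1`, and read off which groups stand on the reacting atoms. What does the partner on the left carry? C1 bears one hydrogen and an acetyl group, so a carbonyl carbon stands right next to the reacting carbon. C1 is joined to N5 by a double bond, and N5 bears a methyl group and O8. The drawing puts a formal positive charge on N5 and a formal negative charge on O8, so three linked atoms, C1, N5 and O8, make up the reacting unit of this molecule.

And the other partner? It is a two-carbon alkene. C2 bears one hydrogen and a nitro group, and C6 is a methylene end, joined to C2 by a double bond.

Which end of the alkene meets which atom of the three-atom unit? Look at the product on the right. It holds a ring of five atoms, and you can walk round it: C1, N5, O8, C2, C6, and back to C1. Hence C6, the methylene end, is bound to C1, and C2, the carbon with the nitro group, is bound to O8. The acetyl group stands on the ring carbon next to N5, the nitro group stands on the ring carbon next to O8, and C6 is a methylene between those two substituted carbons.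

How many bonds have to form? Two: C1-C6 forms and O8-C2 forms. What becomes of the double bonds? C1-N5 drops to a single bond, and C6-C2 drops to a single bond. The formal charges on N5 and O8 are absent from the product as drawn. C1 and C2 each carry four different substituents there, and the drawing fixes both as stereocentres.

What shape does the saddle point take? The reacting atoms form a ring of five atoms there, and this transition state is endo, with the acetyl carbonyl group s-trans to the C1-N5 double bond.

Each number in a solvent rests on single points at the gas-phase geometries, in electronic energy at B3LYP-D3(BJ)/def2-SVP, and is set against the gas phase; the barrier is counted from the complex of the two partners; up to 0.5 kcal/mol counts as about the same. The calculation gives a barrier of 13.2 kcal/mol in the gas phase. In the conductor-like model acetonitrile lowers the barrier by 0.3 kcal/mol and toluene lowers it by 0.1 kcal/mol: both count as about the same as in the gas phase. In SMD acetonitrile lowers the barrier by 0.6 kcal/mol and toluene lowers it by 0.1 kcal/mol: the second counts as about the same as in the gas phase. For each solvent the two continuum models, the conductor-like one and SMD, give barriers within 0.5 kcal/mol of each other. The charges are IAO charges. The labelled atoms are C1, N5 and O8 of the three-atom unit and C2 and C6 of the alkene: C1-C6 and O8-C2 form, and C1-N5 and C6-C2 drop to single bonds. Signs aside, the labelled atoms bear 0.24 e less charge at the transition state than at the reactant end of the path. Take the 7,221 steps computed alike whose labelled atoms bear over 0.10 e less charge, signs aside, at the transition state: in every 100 of them acetonitrile in the conductor-like model lowers the barrier in 31, leaves it about the same in 37 and raises it in 32; this step is among the 37 with about the same barrier; in SMD acetonitrile lowers this step's barrier.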